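The 4-fluorophenyl member is drawn as `Fc1ccc([C:4]2=[C:3](F)[C:8](=[O:5])[C:9](=[O:1])[O:2]2)cc1>>[O+:1]#[C-:9].Fc1ccc([C:4](=[O:2])[C:3](F)=[C:8]=[O:5])cc1`, and the 3-furyl member as `F[C:3]1=[C:4](c2ccoc2)[O:2][C:9](=[O:1])[C:8]1=[O:5]>>[O+:1]#[C-:9].F[C:3]([C:4](c1ccoc1)=[O:2])=[C:8]=[O:5]`. The two reactions drawn here belong to one class: read from left to right, each is a loss of carbon monoxide from a furan-2,3-dione to an alpha-oxoketene.

In the 4-fluorophenyl member and the 3-furyl member alike, the reactant holds the same five-membered ring, with one ring oxygen and two adjacent carbonyl groups. The ring runs through O2, C9, C8, C3 and C4. C9 carries O1 and C8 carries O5 as carbonyl oxygens, C3 carries a fluorine, and a double bond joins C3 to C4. Two bonds break, O2-C9 and C9-C8, and no bond forms between atoms that were apart. The ring thereby opens. O2-C4 rises to a double bond, C3-C4 drops to a single bond, C8-C3 rises to a double bond, and C9-O1 rises to a triple bond.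

The one group changed is the substituent on C4: a 4-fluorophenyl group in one member, a 3-furyl group in the other. The first is a benzene ring with a fluorine para to the point of attachment. The second is a five-membered ring with one oxygen, joined through a carbon that is not bonded to that oxygen. C4 belongs to neither of the bonds that break; it is bonded to O2, one end of O2-C9.

The products of each member are carbon monoxide, made up of C9 and O1, and an alpha-oxoketene. In that alpha-oxoketene, C4 is a ketone carbon that bears the changed group, and C3, with its fluorine, links C4 to the ketene carbon C8, which carries O5.

Both members' barriers are counted from the reactant at its lowest located minimum; the numbers compared are electronic energies in the gas phase; no lower barrier is named where the two lie within 1.0 kcal/mol; no structure is optimised anew for either level: the geometries are those of B3LYP-D3(BJ)/def2-SVP. The 4-fluorophenyl member's barrier stands at 35.9 kcal/mol and the 3-furyl member's at 34.6 kcal/mol at B3LYP-D3(BJ)/def2-SVP; between the two lies a gap of 1.3 kcal/mol, the 3-furyl member being the lower. At ωB97M-V/def2-TZVP one finds a barrier of 33.2 kcal/mol for the 4-fluorophenyl member and of 32.3 kcal/mol for the 3-furyl member; at 0.9 kcal/mol apart the two are too close to call. From B3LYP-D3(BJ)/def2-SVP to ωB97M-V/def2-TZVP the 4-fluorophenyl member's barrier moves by -2.7 kcal/mol and the 3-furyl member's by -2.3 kcal/mol; taken as the 3-furyl member's barrier less the 4-fluorophenyl member's, the gap is -1.3 kcal/mol at B3LYP-D3(BJ)/def2-SVP and -0.9 kcal/mol at ωB97M-V/def2-TZVP, a move of 0.4 kcal/mol. Over 395 counted pairs, made of 288 reactions of this class, a barrier's move has a median size of 0.7 kcal/mol, a gap's move one of 0.5 kcal/mol, and eight of ten gaps move by no more than 1.9 kcal/mol; where the gap is called at B3LYP-D3(BJ)/def2-SVP, in 230 pairs, the order holds at ωB97M-V/def2-TZVP in 201, turns in 2 and is too close to call in 27; this pair is among those counted. Should a further pair of this class come up, the gap at ωB97M-V/def2-TZVP is estimated as the gap at B3LYP-D3(BJ)/def2-SVP, plus or minus 1.9 kcal/mol in eight cases of ten; a barrier by itself moves by 0.7 kcal/mol in the median, more than a gap (0.5 kcal/mol) but less than twice as far; these numbers leave aside how near either level comes to the truth. Here the gap moves by 0.4 kcal/mol, which is within the allowance of 1.9 kcal/mol; the order of the two is called at B3LYP-D3(BJ)/def2-SVP and too close to call at ωB97M-V/def2-TZVP.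

How often such an estimate holds was counted on some computed cases of the class; for further cases it may hold less often.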